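`[Rh+2:4]<-1<-2<-3<-4(<-[n:1]5c(cc(C)c(N6CCN(CC6)c6ncccn6)n5)-c5[cH:3]csc5)([O:2]C(C)=[O:6])<-[cH]5[cH]4[cH-]3[cH]1[cH]25>>[Rh+2:4]<-1<-2<-3<-4<-5([c:3]6cscc6-c6[n:1]1nc(N1CCN(c7ncccn7)CC1)c(C)c6)(<-[cH]1[cH]2[cH]5[cH]3[cH-]14)<-[O:2]=C(C)[OH:6]`

You asked how this rhodium complex reacts and what barrier it climbs. A neural network potential named OrbMol v2 gave coordinates and energies. Start at the far end, at the pyrimidine ring, which hangs on a piperazine ring through a ring carbon. The other nitrogen of the piperazine sits on a pyridazine ring that also bears a methyl group. One ring nitrogen of the pyridazine, N1, sits on Rh4, and the ring carbon beside N1 carries a thiophene ring, whose neighbouring carbon C3 holds H3. An arrow marks a ligand atom that lends electrons to the metal, and arrows from neighbouring carbons stand for one side-on hold. At the start Rh4 bears cyclopentadienyl and acetate. The drawing leaves it out, but at the start C3 is in contact with Rh4. The change drawn is a metalation of an aromatic carbon by rhodium, with the proton passed to a bound carboxylate. By the drawing, Rh4-C3 and H3-O6 form, and C3-H3 breaks. The start is the form with one carboxylate arm free, and the cost of reaching it from the chelate is left out. The complex is a singly charged cation, treated without a counterion. This is one step of the cycle, from a complex taken as already formed.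

Given the kind of step, the drawing and a short note on the start, and no number, the forecaster took the metal for a cationic centre, with the bare ring, N1 and O2 around it and O6 as the internal base. It reasoned that the contact at C3 had already paid much of the cost of bringing the thiophene ring to the metal, leaving mainly the shift of H3 from C3 to O6, and it expected a modest barrier. The bare ring, a weaker donor than a methylated one, left the metal more electrophilic, and the fairly electron-rich, somewhat acidic thiophene carbon helped too. The piperazine and pyrimidine groups lay far away and were thought to add only some donation to the pyridazine. For the end it weighed the new metal-carbon bond and the new chelate ring against the loss of ion pairing as acetate became neutral acetic acid held through O2, and it settled on a step slightly uphill. At the transition state it pictured the bond from Rh4 to C3 almost fully formed and C3-H3 clearly stretched.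

Now to what the calculation found, starting with the bond that forms. Rh4-C3 goes from 2.48 Å in the first minimum to 2.19 Å at the saddle and to 2.02 Å in the second minimum. For Rh4-C3 at the saddle point the forecast stood at 2.14 Å, 0.05 Å too short. The departing hydrogen comes next. C3-H3 passes from 1.08 Å in the first minimum to 1.26 Å at the saddle point. The guess for C3-H3 at the saddle, 1.35 Å, was 0.09 Å too long. H3-O6 runs from 1.42 Å at the saddle point to 0.99 Å in the second minimum. At the transition state the angle C3-H3-O6 comes to 166°. Around the moving hydrogen and the metal, the rest of the frame reads as follows. Rh4-O2 is 2.07 Å at the transition state, against 2.03 Å in the first minimum and 2.15 Å in the second minimum. Rh4-N1 is 2.07 Å at the transition state, against 2.08 Å in the first minimum and 2.07 Å in the second minimum. The angle O2-Rh4-C3 measures 99° at the transition state. At the saddle point the angle N1-Rh4-C3 is 78°, in the second minimum 79°.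

Then the energies. OrbMol v2 aims to copy ωB97M-V/def2-TZVPD; a small network trained at that level on similar steps corrected the electronic energies. The electronic energies include no zero-point energy, and a hydrogen moves in this step. Numbers mean gas-phase electronic energy, counted from the starting minimum. The step asks a climb of 5.2 kcal/mol to the saddle point. The barrier rests on a single starting conformer. The forecast of 10.5 kcal/mol for the barrier came out 5.3 kcal/mol too high. The end lies 15.0 kcal/mol below the start, which leaves 20.2 kcal/mol for the reverse step. On end minus start the forecaster offered 1.0 kcal/mol, which is 16.0 kcal/mol too high.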